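`C[Si](C)(C)[C:3]1=[C:8](Cl)[CH2:1][N:4]=[N:9][CH2:7]1>>C[Si](C)(C)[C:3]([C:8](Cl)=[CH2:1])=[CH2:7].[N:4]#[N:9]`

`FC(F)[C:3]1=[C:8](Cl)[CH2:1][N:4]=[N:9][CH2:7]1>>FC(F)[C:3]([C:8](Cl)=[CH2:1])=[CH2:7].[N:4]#[N:9]`

One class holds both reactions shown: taken from left to right as drawn, either one is a retro-Diels-Alder loss of dinitrogen from a 3,6-dihydropyridazine to a diene.

In the trimethylsilyl member and the difluoromethyl member alike, the left-hand side is a single molecule with a six-membered ring, running C3, C8, C1, N4, N9, C7 and back to C3, with chlorine on C8, and the right-hand side is two molecules, an open-chain diene and dinitrogen. The same changes apply to both. C1-N4 breaks and C7-N9 breaks, which takes the ring apart and leaves N4 and N9 bonded only to each other. N9-N4 rises to a triple bond. C1-C8 rises to a double bond and C3-C7 rises to a double bond, so C1 and C7 are the two methylene ends of the diene. C8-C3 drops to a single bond, the link between the two new double bonds. The one group that is changed is a trimethylsilyl group, bonded through silicon, in the trimethylsilyl member and a difluoromethyl group, bonded through its carbon, in the difluoromethyl member. It stands on C3 on both sides. C3 is thus itself an atom whose bonds change, directly bonded to C7 and two bonds from C1.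

For both members the reaction energy is taken between the separate, relaxed molecules of the two sides, right-hand side less left-hand side; the structures of reactants and products were optimised once, at B3LYP-D3(BJ)/def2-SVP, and their harmonic frequencies come from that level too; which member has the lower, that is the more negative, reaction energy is said only for differences above 1.0 kcal/mol; the level B3LYP-D3(BJ)/def2-SVP and the gas phase are common to the four reaction energies; the zero-point-corrected energy of a molecule is its electronic energy together with what its harmonic vibrations hold at absolute zero.

Taken in electronic energy, the reaction energy is -27.6 kcal/mol in the trimethylsilyl member's case and -29.7 kcal/mol in the difluoromethyl member's, so that the difluoromethyl member lies 2.1 kcal/mol lower.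

In the zero-point-corrected energy, -31.9 kcal/mol is computed as the reaction energy of the trimethylsilyl member, -33.7 kcal/mol as that of the difluoromethyl member: the difluoromethyl member is lower in reaction energy by 1.8 kcal/mol.

The difference, the difluoromethyl member's reaction energy less the trimethylsilyl member's, is itself a reaction energy: that of a formal exchange, the difluoromethyl member's reaction run forwards and the trimethylsilyl member's run backwards.

Between electronic energy and the zero-point-corrected energy the shifts in reaction energy are -4.3 kcal/mol for the trimethylsilyl member, -4.0 kcal/mol for the difluoromethyl member: the difference goes from -2.1 kcal/mol to -1.8 kcal/mol, a change of 0.3 kcal/mol.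

In this class, where 315 pairs of 253 reactions are counted, 0.2 kcal/mol is the median size of a difference's change, 4.0 kcal/mol that of a reaction energy's shift; in eight pairs out of ten the change is 0.4 kcal/mol or less; a lower member can be named in electronic energy in 240 pairs: in the zero-point-corrected energy the same member is lower in 230, the other in none, and the call is too close in 10; this pair is part of that count.

For a pair of the class that was not counted, no correction is applied: the difference in electronic energy is taken over in the zero-point-corrected energy, and eight times out of ten that misses by 0.4 kcal/mol or less; in 230 of the 240 ranked pairs the lower member stays the same; the 0.2 kcal/mol of a difference compares with 4.0 kcal/mol for a reaction energy on its own: at least double; the accuracy of the harmonic treatment is not what these counts test.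

For this pair the rule is off by 0.3 kcal/mol, a miss within the 0.4 kcal/mol that covers eight pairs in ten; in electronic energy as in the zero-point-corrected energy, the lower reaction energy belongs to the difluoromethyl member.

How often such an estimate holds was counted on some computed cases of the class; for further cases it may hold less often.

With the geometries unchanged, a better level, ωB97M-V/def2-TZVP, gives electronic reaction energies of -33.8 kcal/mol for the trimethylsilyl member and -35.6 kcal/mol for the difluoromethyl member.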